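`N#CC[C:5]1=[CH:7][CH2:9][S:2](=O)(=O)[C@@H:1]1c1ccccc1`

The bonds at stake are C9-S2, C1-S2, C9-C7, C5-C1 and C7-C5, all in `N#CC[C:5]1=[CH:7][CH2:9][S:2](=O)(=O)[C@@H:1]1c1ccccc1>>N#CC/[C:5]([CH:7]=[CH2:9])=[CH:1]/c1ccccc1.O=[S:2]=O`. As drawn, from left to right, this step is a cheletropic loss of sulfur dioxide from a 3-sulfolene to a diene. One molecule goes in, two come out. The reactant is a five-membered ring of C1, S2, C9, C7 and C5, with a carbon-carbon double bond between C5 and C7. S2 is the one heteroatom of the ring; it is bonded to the ring carbons C1 and C9 and carries two oxo oxygens, which stay on it throughout. C1 carries a phenyl group and one hydrogen, and it is the one stereocentre of the molecule. C9 is a methylene carbon with two hydrogens. C7 carries one hydrogen. C5 has no hydrogen; it carries a cyanomethyl group, a methylene with a cyano group at its end. Two bonds break: C9-S2 and C1-S2, the two bonds that hold S2 in the ring. The ring opens, and S2 leaves with its two oxygens as sulfur dioxide, `O=S=O`. No bond forms between atoms that were unbonded in the reactant. The other three changes lie along the carbon chain C9, C7, C5, C1. C9-C7 rises to a double bond. C5-C1 rises to a double bond. C7-C5 drops to a single bond. New in the diene, `[CH2:9]=[CH:7]/[C:5](=[CH:1]\c1ccccc1)CC#N`, is an open chain: C9 is now a terminal methylene end, C1 is no longer a stereocentre, and C5, still bearing the cyanomethyl group, links the two double bonds.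

Gas phase, electronic energies, barriers from the reactant at its lowest located minimum; the geometries come from B3LYP-D3(BJ)/def2-SVP. +5.3 kcal/mol: by so much this step's barrier moves from B3LYP-D3(BJ)/def2-SVP, 21.2 kcal/mol, to B3LYP-D3(BJ)/def2-TZVP, 26.5 kcal/mol. Its class, 477 steps computed alike, has a median of +5.2 kcal/mol for that change, with eight of ten from +3.7 kcal/mol to +6.3 kcal/mol: this step lies inside that span. The barrier at B3LYP-D3(BJ)/def2-SVP with the class's median added came within 1.5 kcal/mol of the barrier at B3LYP-D3(BJ)/def2-TZVP in eight of ten or more of these steps: allow for as much on a next step of the class. Held against this step: the sum, 26.4 kcal/mol, lies 0.1 kcal/mol from the barrier at B3LYP-D3(BJ)/def2-TZVP, 26.5 kcal/mol: inside the allowance. B3LYP-D3(BJ)/def2-TZVP puts this step's barrier too low: on the same geometries ωB97M-V/def2-TZVP gives 35.9 kcal/mol.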